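`Fc1ccc([N:1]=[N+:6]=[N-:7])cc1.O=C1OC(=O)[CH:3]=[CH:4]1`

Student: what changes in this azide addition when the 4-fluorophenyl group on N1 is replaced by pentafluorophenyl?

Let us begin with the drawing, `Fc1ccc([N:1]=[N+:6]=[N-:7])cc1.O=C1OC(=O)[CH:3]=[CH:4]1>>O=C1OC(=O)[C@H:3]2[N:7]=[N:6][N:1](c3ccc(F)cc3)[C@@H:4]12`. The aryl ring sits directly on N1, and N1 is an atom that gains a bond. N6 stands in the middle of the azide chain, and N7 at its far end carries no group. In the other partner, C3 and C4 are the two alkene carbons of the five-membered anhydride ring, each bearing a hydrogen and joined to a carbonyl carbon. Two bonds form, N1-C4 and N7-C3, and a new five-membered ring closes. The second azide is `[N-]=[N+]=Nc1c(F)c(F)c(F)c(F)c1F`: its ring has fluorine on all five free carbons, where the 4-fluorophenyl member has one fluorine, at the para position. The change therefore sits on a reacting atom, and the anhydride is the same in both reactions.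

That leaves three questions. What happens to the barrier? What happens at the transition state, at N1-C4 and then at N7-C3? Where does each reaction end?

Before any energy, a word on the numbers: energies are given in electronic energy at ωB97M-V/def2-TZVP//B3LYP-D3(BJ)/def2-SVP in the gas phase and a barrier is counted from the separated molecules, unless something else is named. For the barrier, from the 4-fluorophenyl member to the pentafluorophenyl member the barrier in electronic energy above the separated molecules at ωB97M-V/def2-TZVP//B3LYP-D3(BJ)/def2-SVP in the gas phase goes down by 1.2 kcal/mol, from 15.8 kcal/mol to 14.6 kcal/mol.

Now take N1-C4, the new bond at the atom carrying the group, then N7-C3 at the other end, and then the charges on the four atoms involved. The charges are IAO charges and the bond orders are of Wiberg's kind, in the IAO basis, at B3LYP-D3(BJ)/def2-SVP. Set side by side, the two members are about the same in the mean share of their change in bond order that the two forming bonds have made, the charge on N1, the charge on N7, the charge on C4, the charge on C3 and the synchronicity, all at the transition state.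

The step ends in a fused product, for the 4-fluorophenyl member `O=C1OC(=O)[C@H:4]2[C@@H:3]1[N:7]=[N:6][N:1]2c1ccc(F)cc1`. As drawn, C4-C3 drops to a single bond, and N1-N6 drops to a single bond as well. For the energy of the whole step, the reaction energy in electronic energy between the separate, relaxed molecules of the two sides at ωB97M-V/def2-TZVP//B3LYP-D3(BJ)/def2-SVP in the gas phase for the 4-fluorophenyl member, -24.2 kcal/mol, and that for the pentafluorophenyl member, -23.9 kcal/mol, are about the same.

Now set this pair beside the first one: the barrier in electronic energy above the separated molecules at B3LYP-D3(BJ)/def2-SVP in the gas phase for the pentafluorophenyl member, 8.5 kcal/mol, is lower than that for the 4-fluorophenyl member, 10.1 kcal/mol.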